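Start with what sits on the reacting atoms. In `O=[C:2]=[CH:6]Cl`, C6 carries one chlorine and one hydrogen and is double-bonded to C2, the central ketene carbon, whose other double bond goes to oxygen. In `CO[C:9](C)=[C:5]=O`, C9 carries a methoxy group and a methyl group and is double-bonded to C5, again a central ketene carbon with its own double bond to oxygen. Neither C2 nor C5 carries any group besides that oxygen. The product as drawn is `CO[C@@:9]1(C)[C:2](=O)[C@H:6](Cl)[C:5]1=O`. The step drawn here, read from left to right, is a [2+2] cycloaddition of two ketenes to a cyclobutane-1,3-dione.

Each ketene brings one carbon-carbon double bond to the step, and both carbons of each of those double bonds end up in the new ring. C6, the carbon with the chlorine, bonds to C5 of the other molecule, so C6-C5 forms. C2 bonds to C9, the carbon with the methoxy and methyl groups, so C2-C9 forms. Within the chlorine-bearing molecule, C6-C2 drops to a single bond. Within the methoxy-bearing molecule, C9-C5 drops to a single bond. No atom leaves, and the two carbon-oxygen double bonds at C2 and C5 remain as drawn.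

What is new is a four-membered ring of carbon atoms, running C9, C2, C6, C5 and back to C9. C2 and C5 are its two carbonyl carbons. C6 and C9 are not bonded to each other, and each is flanked by C2 and C5. C6 keeps its chlorine and hydrogen, C9 keeps its methoxy and methyl groups, and each of these two carbons is now a stereocentre, drawn with one defined configuration.

Electronic energies in the gas phase, barriers from the separated molecules; both levels on geometries from B3LYP-D3(BJ)/def2-SVP. Between B3LYP-D3(BJ)/def2-SVP and ωB97M-V/def2-TZVP this step's barrier moves by +6.0 kcal/mol: from 4.4 kcal/mol to 10.4 kcal/mol. Its class, 99 steps computed alike, has a median of +4.6 kcal/mol for that change, with eight of ten from +3.6 kcal/mol to +5.9 kcal/mol: this step lies over the upper end of that span. The barrier at B3LYP-D3(BJ)/def2-SVP with the class's median added came within 1.3 kcal/mol of the barrier at ωB97M-V/def2-TZVP in eight of ten or more of these steps: allow for as much on a next step of the class. On this step itself 4.4 kcal/mol with the median added gives 9.0 kcal/mol, 1.4 kcal/mol from the 10.4 kcal/mol at ωB97M-V/def2-TZVP: outside that allowance; without the median added the miss is 6.0 kcal/mol; this step is itself among the 99 steps counted.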